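`COc1ccccc1[C@@:7]1(C)[CH2:6][C:1](=O)[N:4]1C`

The bonds at stake are C6-C1 and C7-N4, in the step `COc1ccccc1[C@@:7]1(C)[CH2:6][C:1](=O)[N:4]1C>>COc1ccccc1[C:7](C)=[CH2:6].C[N:4]=[C:1]=O`. Both break. The reactant holds a four-membered ring. C1 carries the carbonyl oxygen and N4 carries a methyl group, while C7 bears a methyl group and the methoxyphenyl ring, and C6 is a methylene carbon. C6-C7 rises to a double bond, which gives the alkene. N4-C1 rises to a double bond, which gives the isocyanate. As drawn, from left to right, this step is a [2+2] cycloreversion of a beta-lactam to an alkene and an isocyanate.

How high is the saddle point between the ring and the two fragments? How does that height depend on the level of theory? What does a continuum around the molecule do to it? And where does the step end?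

The height comes first, and it needs a convention. The level is ωB97M-V/def2-TZVP//B3LYP-D3(BJ)/def2-SVP in the gas phase, the energies are given in electronic energy and a barrier is counted from the reactant at its lowest located minimum, unless something else is named. For the opening of this ring, the calculation finds a barrier that comes to 51.0 kcal/mol above the reactant at its lowest located minimum, in electronic energy at ωB97M-V/def2-TZVP//B3LYP-D3(BJ)/def2-SVP in the gas phase.

One saddle point can carry several numbers, so the next question is what becomes of this height with the same structures kept. The barrier in electronic energy above the reactant at its lowest located minimum in the gas phase, always with the saddle point and the minima on both sides as optimised at B3LYP-D3(BJ)/def2-SVP, comes to 45.7 kcal/mol at B3LYP-D3(BJ)/def2-SVP, 41.9 kcal/mol at B3LYP/6-31G(d), 49.3 kcal/mol at M06-2X/def2-TZVP, 51.2 kcal/mol at ωB97X-D/def2-TZVP and 51.0 kcal/mol at ωB97M-V/def2-TZVP.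

How far does each one stand from the level that made the geometries? On one side of it, set against B3LYP-D3(BJ)/def2-SVP, B3LYP/6-31G(d)//B3LYP-D3(BJ)/def2-SVP lowers the barrier, counted from the reactant at its lowest located minimum, by 3.8 kcal/mol; both barriers are in electronic energy in the gas phase. On the other side, set against B3LYP-D3(BJ)/def2-SVP, M06-2X/def2-TZVP//B3LYP-D3(BJ)/def2-SVP raises the barrier, counted from the reactant at its lowest located minimum, by 3.6 kcal/mol; both barriers are in electronic energy in the gas phase. The same comparison for the remaining range-separated level runs like this: set against B3LYP-D3(BJ)/def2-SVP, ωB97X-D/def2-TZVP//B3LYP-D3(BJ)/def2-SVP raises the barrier, counted from the reactant at its lowest located minimum, by 5.5 kcal/mol; both barriers are in electronic energy in the gas phase.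

The surroundings are the last thing to vary, with the structures kept as they are. At B3LYP-D3(BJ)/def2-SVP, in electronic energy, a conductor-like polarizable continuum model of acetonitrile in place of the gas phase lowers the barrier, counted from the reactant at its lowest located minimum, by 2.2 kcal/mol. For the same solvent, at B3LYP-D3(BJ)/def2-SVP, in electronic energy, the SMD (solvation model based on density) continuum model of acetonitrile in place of the gas phase lowers the barrier, counted from the reactant at its lowest located minimum, by 2.3 kcal/mol. For the other solvent, at B3LYP-D3(BJ)/def2-SVP, in electronic energy, the SMD (solvation model based on density) continuum model of toluene in place of the gas phase moves the barrier, counted from the reactant at its lowest located minimum, by 0.6 kcal/mol: the two values count as about the same.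

That leaves the end of the path, with the alkene and the isocyanate formed.

The step shows a reaction energy of 11.3 kcal/mol between the minima at the two ends of the path, in electronic energy at B3LYP-D3(BJ)/def2-SVP in the gas phase. The same step has a reaction energy of 14.6 kcal/mol between the minima at the two ends of the path, in electronic energy at ωB97M-V/def2-TZVP//B3LYP-D3(BJ)/def2-SVP in the gas phase.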